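`C[C:1]1=[C:9](c2ccncc2)[CH2:7]S[CH2:5]1`

I start from the ring as drawn. It has five members: four carbons and one sulfur. C1 bears a methyl group. C9 bears a pyridine ring, joined through the carbon opposite its nitrogen. C1 and C9 share the double bond of the ring. C7 and C5 are the two methylene carbons, and each is bonded to the sulfur. C7 sits next to C9, and C5 sits next to C1.

I write the step out: `C[C:1]1=[C:9](c2ccncc2)[CH2:7]S[CH2:5]1>>C[c:1]1[c:9](-c2ccncc2)[cH:7]s[cH:5]1.[H][H]`. The H7-C7 bond breaks. The C5-H5 bond breaks. The H7-H5 bond forms, and dihydrogen leaves as a separate molecule. In the product ring, C7-C9 and C1-C5 gain double-bond character, and C9-C1 drops to a single bond.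

The step drawn here, read from left to right, is a loss of dihydrogen from a five-membered ring (a 1,4-elimination across the ring).

Now I fix my questions. How high is the saddle point of this step? How far does that number differ from one level to the next? Which way does each shift go?

I take the saddle point and the minima on both sides as optimised at B3LYP-D3(BJ)/def2-SVP. Every other level here is a single point on those structures. The level is B3LYP-D3(BJ)/def2-SVP in the gas phase, the energies are given in electronic energy and a barrier is counted from the reactant at its lowest located minimum, unless something else is named.

Shifts come first. I begin with a change of basis set alone. With B3LYP-D3(BJ)/def2-SVP as the reference, B3LYP-D3(BJ)/6-31G(d)//B3LYP-D3(BJ)/def2-SVP gives a barrier, counted from the reactant at its lowest located minimum, that is 4.1 kcal/mol higher, in electronic energy in the gas phase.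

Now I keep that basis set and change the functional. With B3LYP-D3(BJ)/def2-SVP as the reference, M06-2X/6-31G(d)//B3LYP-D3(BJ)/def2-SVP gives a barrier, counted from the reactant at its lowest located minimum, that is 7.5 kcal/mol higher, in electronic energy in the gas phase.

Two levels remain, and they share a basis set of their own. I take them one functional at a time. With B3LYP-D3(BJ)/def2-SVP as the reference, PBE0-D3(BJ)/def2-TZVP//B3LYP-D3(BJ)/def2-SVP moves the barrier, counted from the reactant at its lowest located minimum, by no more than 0.7 kcal/mol, in electronic energy in the gas phase: the two values count as about the same. The second of the pair comes next. With B3LYP-D3(BJ)/def2-SVP as the reference, ωB97X-D/def2-TZVP//B3LYP-D3(BJ)/def2-SVP gives a barrier, counted from the reactant at its lowest located minimum, that is 5.1 kcal/mol higher, in electronic energy in the gas phase.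

That settles the direction of each shift. I still want the barriers themselves, level by level. How high is the saddle point at each one? The barrier in electronic energy above the reactant at its lowest located minimum in the gas phase, always with the saddle point and the minima on both sides as optimised at B3LYP-D3(BJ)/def2-SVP, comes to 59.2 kcal/mol at B3LYP-D3(BJ)/def2-SVP, 63.3 kcal/mol at B3LYP-D3(BJ)/6-31G(d), 66.7 kcal/mol at M06-2X/6-31G(d), 58.5 kcal/mol at PBE0-D3(BJ)/def2-TZVP and 64.3 kcal/mol at ωB97X-D/def2-TZVP.

Now I turn to the two ends of the path. On one side stands the ring I started from. On the other side stand the product ring and dihydrogen, each relaxed on its own. What energy lies between those two sides? I keep the same order of levels.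

The calculation gives a 16.0 kcal/mol reaction energy between the separate, relaxed molecules of the two sides, in electronic energy at B3LYP-D3(BJ)/def2-SVP in the gas phase. Next comes an 18.4 kcal/mol reaction energy between the separate, relaxed molecules of the two sides, in electronic energy at B3LYP-D3(BJ)/6-31G(d)//B3LYP-D3(BJ)/def2-SVP in the gas phase. Then I write down a 19.9 kcal/mol reaction energy between the separate, relaxed molecules of the two sides, in electronic energy at M06-2X/6-31G(d)//B3LYP-D3(BJ)/def2-SVP in the gas phase. The fourth entry is a 17.0 kcal/mol reaction energy between the separate, relaxed molecules of the two sides, in electronic energy at PBE0-D3(BJ)/def2-TZVP//B3LYP-D3(BJ)/def2-SVP in the gas phase. I close the list with a 17.1 kcal/mol reaction energy between the separate, relaxed molecules of the two sides, in electronic energy at ωB97X-D/def2-TZVP//B3LYP-D3(BJ)/def2-SVP in the gas phase.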